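`C[C:4](=O)[O:1]/[CH:5]=[CH:7]\[C:2](c1ccc([N+](=O)[O-])cc1)=[O:9]`

A: Start with the groups as drawn. The acetyl carbon C4 sits on O1, and O1 sits on C5, one carbon of the double bond. The other carbon of that double bond, C7, is joined to the ketone carbon C2, which carries O9 and the nitrophenyl ring. The whole step is `C[C:4](=O)[O:1]/[CH:5]=[CH:7]\[C:2](c1ccc([N+](=O)[O-])cc1)=[O:9]>>C[C:4](=O)[O:9]/[C:2](c1ccc([N+](=O)[O-])cc1)=[CH:7]\[CH:5]=[O:1]`.

B: Which bonds have to change?

A: O9-C4 forms and O1-C4 breaks. C5-O1 rises to a double bond, and C2-C7 rises to a double bond. O9-C2 drops to a single bond, and C7-C5 drops to a single bond.

B: What do we call it?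

A: The step drawn here, read from left to right, is a 1,5-shift of an acyl group between the two oxygens of an enol ester of a 1,3-dicarbonyl compound.

B: What did the blind forecaster make of the climb, going by the structures alone?

A: The forecaster reasoned that C4 has to become pseudo-tetrahedral while two strong carbon-oxygen bonds are partly made and partly broken. The forecaster thought that the nitrophenyl ketone would blunt O9 as a nucleophile and nudge the barrier upward.

B: And the two ends of the step?

A: The forecaster reasoned that the reactant benefits from a double bond conjugated with the aryl ketone. It reasoned that the aryl ring on C2 would twist beside the acetoxy group in the product. The forecaster judged that an aldehyde would conjugate less favorably than an aryl ketone. The forecaster expected the product to lie above the reactant.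

B: Then let us have the saddle point. How high does it stand?

A: Unless something else is named, an energy here is an electronic energy at ωB97M-V/def2-TZVP on geometries from B3LYP-D3(BJ)/def2-SVP in the gas phase, and a barrier is counted from the reactant at its lowest located minimum. The calculation places the saddle point at a barrier in electronic energy above the reactant at its lowest located minimum at ωB97M-V/def2-TZVP//B3LYP-D3(BJ)/def2-SVP in the gas phase that comes to 16.5 kcal/mol. The blind forecast of 31.0 kcal/mol for the barrier in electronic energy above the reactant at its lowest located minimum at ωB97M-V/def2-TZVP//B3LYP-D3(BJ)/def2-SVP in the gas phase came out 14.5 kcal/mol too high.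

B: What happens with the zero-point term?

A: The same saddle point then shows a barrier in electronic energy with zero-point energy above the reactant at its lowest located minimum at ωB97M-V/def2-TZVP//B3LYP-D3(BJ)/def2-SVP in the gas phase that comes to 15.9 kcal/mol.

B: Enthalpy?

A: Here the step has a barrier in enthalpy above the reactant at its lowest located minimum at ωB97M-V/def2-TZVP//B3LYP-D3(BJ)/def2-SVP in the gas phase that comes to 15.3 kcal/mol.

B: And free energy?

A: The harmonic treatment yields a barrier in free energy (harmonic, 1 atm) above the reactant at its lowest located minimum at ωB97M-V/def2-TZVP//B3LYP-D3(BJ)/def2-SVP in the gas phase that comes to 18.4 kcal/mol. Going from electronic energy to free energy (harmonic, 1 atm) at B3LYP-D3(BJ)/def2-SVP in the gas phase raises the barrier, counted from the reactant at its lowest located minimum, by 1.9 kcal/mol.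

B: How about the low modes?

A: Their treatment yields a barrier in free energy (low modes after Grimme, 1 atm) above the reactant at its lowest located minimum at ωB97M-V/def2-TZVP//B3LYP-D3(BJ)/def2-SVP in the gas phase that comes to 17.3 kcal/mol.

B: What does the standard state do?

A: The standard state names the reference pressure or concentration at which the free energy of each species is quoted. With the other reference, the harmonic treatment yields a barrier in free energy (harmonic, 1 M) above the reactant at its lowest located minimum at ωB97M-V/def2-TZVP//B3LYP-D3(BJ)/def2-SVP in the gas phase that comes to 18.4 kcal/mol. The low-mode treatment there yields a barrier in free energy (low modes after Grimme, 1 M) above the reactant at its lowest located minimum at ωB97M-V/def2-TZVP//B3LYP-D3(BJ)/def2-SVP in the gas phase that comes to 17.3 kcal/mol.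

B: Where does the step lead?

A: The path carries a 0.8 kcal/mol reaction energy in electronic energy between the minima at the two ends of the path at ωB97M-V/def2-TZVP//B3LYP-D3(BJ)/def2-SVP in the gas phase. The geometry level shows a 0.1 kcal/mol reaction energy in electronic energy between the minima at the two ends of the path at B3LYP-D3(BJ)/def2-SVP in the gas phase. The step also has a 2.6 kcal/mol reaction energy in electronic energy between the separate, relaxed molecules of the two sides at ωB97M-V/def2-TZVP//B3LYP-D3(BJ)/def2-SVP in the gas phase. On the balance between the two sides, the blind forecast of 3.0 kcal/mol for the reaction energy in electronic energy between the separate, relaxed molecules of the two sides at ωB97M-V/def2-TZVP//B3LYP-D3(BJ)/def2-SVP in the gas phase came out 0.4 kcal/mol too high, which counts as a hit.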